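In `CO[C:9](=[O:2])[CH-:8][N+:4]#[C:7]c1ccco1>>CO[c:9]1[o:2][c:7](-c2ccco2)[n:4][cH:8]1`, a furan ring sits on C7 and a methoxy group on C9. C9 also carries O2 as a carbonyl oxygen, and C8, which stands between C9 and N4, carries one hydrogen. The step drawn here, read from left to right, is a ring closure of a C-acyl nitrile ylide to an oxazole.

What is the starting molecule? It is an open chain of O2, C9, C8, N4 and C7, with a formal negative charge on C8, a formal positive charge on N4 and a triple bond C7-N4. C9 and O2 belong to the ester group on C8.

Which bond is new? C7-O2 forms and joins the two ends of that chain. The product is an oxazole, with a five-membered ring of one oxygen, one nitrogen and three carbons.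

What becomes of the remaining bonds of the chain? The product carries no formal charge. C9-O2 drops to a single bond, C8-C9 rises to a double bond, and the triple bond C7-N4 becomes a double bond.

The level is B3LYP-D3(BJ)/def2-SVP throughout, and the kind of energy is electronic; nothing was optimised in a solvent model: the gas-phase geometries are kept, and the energy in such a model is computed on them as they are; every barrier is taken from the reactant at its lowest located minimum. This step's barrier stands at 8.8 kcal/mol in the gas phase and at 9.4 kcal/mol in a conductor-like polarizable continuum model of toluene: a change of +0.6 kcal/mol. Looking at all 38 counted steps of this class, the median of the shifts is +0.6 kcal/mol, and +0.3 kcal/mol to +0.9 kcal/mol is the span of eight in ten; this step, itself counted, lies within that span. As for a further step of this class, to get the barrier in the conductor-like model of toluene, add 0.6 kcal/mol to the one in the gas phase, the margin being 0.3 kcal/mol, the farthest that the span runs from its median; such a margin leaves the continuum model's own error aside. Put to this step, the rule gives 8.8 kcal/mol plus 0.6 kcal/mol, or 9.4 kcal/mol: to the tenth the barrier computed in the conductor-like model of toluene; the barrier in the gas phase, left as it is, lies 0.6 kcal/mol from the value computed in the conductor-like model of toluene.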